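What can be read off the drawing before any number is asked for? The reactant `C[C@@H:9]1C[C:5](=O)[CH2:4][C:8]1=O` is a five-membered ring with two ketone groups. C9 carries a methyl group and is joined to the carbonyl carbon C8. C4 is a methylene group that stands between the two carbonyl carbons C8 and C5. One further methylene group links C5 to C9. The products are `O=[C:8]=[CH2:4]` and `C[C@@H:9]1C[C:5]1=O`, the second of them a three-membered ring that keeps the carbonyl group of C5.

Which bonds have to change? C9-C5 forms. C9-C8 breaks, and C4-C5 breaks. C4-C8 rises to a double bond in the fragment that leaves. The reacting atoms C9, C5, C4 and C8 make up a ring of four atoms at the transition state.

What would one expect from these structures alone? The forecaster reasoned that both products are high in energy, so the transition state should sit close to the product side. The forecaster judged C4-C5 the easiest bond to stretch, since C4 is flanked by two carbonyl groups. It reasoned that this stretching would polarise the fragments and invite C9 to slide from C8 toward C5. C9-C8 was therefore expected to give way only once C4-C5 had largely gone. The forecaster pictured a path in two stages through one transition state. The forecaster thought the methyl group on C9 could not offset the cost of the small ring, so a very high barrier was expected.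

A sceptic needs conventions before accepting any figure. For the energies, what follows is electronic energy at B3LYP-D3(BJ)/def2-SVP in the gas phase wherever nothing else is named, with each barrier counted from the minimum at the reactant end of the path. For the bonds, by bond order is meant the Wiberg bond order in the IAO basis, by charge the IAO charge.

Where is the top of the path, and how do the three bonds stand there? In the calculation, at 62% of the stretch of the path in which the bonds change the electronic energy at B3LYP-D3(BJ)/def2-SVP in the gas phase is 96.5 kcal/mol above the minimum at the reactant end of the path, with C9-C5 at 1.69 Å (bond order 0.67), C9-C8 at 2.67 Å (0.09), C4-C5 at 1.62 Å (0.74). On where the saddle point sits: the blind forecast that the transition state would be late holds: judged by how far the bond changes have come, the transition state is late.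

How high is that top? The computed path has a barrier of 96.5 kcal/mol in electronic energy above the minimum at the reactant end of the path at B3LYP-D3(BJ)/def2-SVP in the gas phase. Does a second functional with another basis set move the figure? On the same geometries one obtains a barrier of 96.4 kcal/mol in electronic energy above the minimum at the reactant end of the path at ωB97M-V/def2-TZVP//B3LYP-D3(BJ)/def2-SVP in the gas phase. The blind forecast of 74.0 kcal/mol for the barrier in electronic energy above the minimum at the reactant end of the path at B3LYP-D3(BJ)/def2-SVP in the gas phase came out 22.5 kcal/mol too low.

Which of the two breaking bonds goes when? Each bond has a mark of its own on the path. For the bond to the leaving carbonyl carbon, C9-C8 reaches half of its change at 37% of the stretch of the path in which the bonds change. For the bond of the methylene group, C4-C5 reaches half of its change at 78% of that stretch. As for the sequence, the blind forecast that C4-C5 would change before C9-C8 along the path does not hold: along the path C9-C8 changes before C4-C5. The closing bond can be set against the methylene bond too: along the path C9-C5 changes before C4-C5.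

Does the path pause anywhere between these events? The blind forecast that the path would run in two stages does not hold: the path has a single stage.

What remains to look at is the product end, where the small ring and the departing fragment should be told apart by the distances between them. There, at 99% of the stretch of the path in which the bonds change the electronic energy at B3LYP-D3(BJ)/def2-SVP in the gas phase is 78.9 kcal/mol above the minimum at the reactant end of the path, with C9-C5 at 1.49 Å (bond order 0.95), C9-C8 at 2.99 Å (0.00), C4-C5 at 2.27 Å (0.14).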